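`C[S@@:4](=[O:5])[C:6](C)(CCC(F)(F)F)[CH3:8]>>C[S:4][OH:5].C[C:6](CCC(F)(F)F)=[CH2:8]`

`C[S@@:4](=[O:5])[C:6](C)(CCC=O)[CH3:8]>>C[S:4][OH:5].C[C:6](CCC=O)=[CH2:8]`

As drawn, from left to right, either reaction is a sulfoxide syn elimination.

The single change between the two structures lies at the end of a side chain: the trifluoromethyl member ends that chain in a trifluoromethyl group, the formyl member in a formyl group. Everything else is shared. Each reactant is a sulfoxide whose sulfur S4 carries a methyl group, the oxygen O5 and the tertiary carbon C6. C6 bears two methyl groups, one of them C8, and the chain of two methylene groups that ends in the changed group. In both reactions O5 takes up H8 from C8: H8-O5 forms and H8-C8 breaks. In the same step C6-S4 breaks, S4-O5 drops to a single bond, and C8-C6 rises to a double bond. The changed group sits further off: it stands on neither an atom that gains or loses a bond nor a neighbour of one, and two methylene carbons separate it from C6. The products are the same sulfenic acid in both reactions, with the methyl group on S4 and the former H8 on O5, and an alkene with a methylene end at C8; the alkene keeps the methyl group on C6 and the side chain with its trifluoromethyl or formyl group.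

Two barriers that lie 1.0 kcal/mol or less apart count as too close to call; both kinds of energy are computed on one set of geometries, optimised at B3LYP-D3(BJ)/def2-SVP, with the harmonic frequencies from there; for either member a barrier is the height above the reactant at its lowest located minimum; every barrier below is computed at B3LYP-D3(BJ)/def2-SVP in the gas phase; a zero-point-corrected energy holds the electronic energy and the zero-point energy of the harmonic vibrations.

In electronic energy the calculation gives 22.6 kcal/mol for the trifluoromethyl member and 25.4 kcal/mol for the formyl member: the two lie 2.8 kcal/mol apart, and the trifluoromethyl member has the lower barrier.

In the zero-point-corrected energy one finds a barrier of 18.7 kcal/mol for the trifluoromethyl member and of 21.4 kcal/mol for the formyl member: the two lie 2.7 kcal/mol apart, and the trifluoromethyl member has the lower barrier.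

With the change of the kind of energy the trifluoromethyl member's barrier moves by -3.9 kcal/mol and the formyl member's by -4.0 kcal/mol; the formyl member's barrier less the trifluoromethyl member's makes a gap of +2.8 kcal/mol before the change and of +2.7 kcal/mol after, a move of 0.1 kcal/mol.

With 71 pairs of 85 reactions of this class counted, barriers move by 4.0 kcal/mol in the median, gaps by 0.1 kcal/mol, each taken without its sign; in eight of ten pairs the gap moves by 0.3 kcal/mol at most; of the 41 pairs with a called gap in electronic energy the order is the same in the zero-point-corrected energy for 37, the other way round for none and too close to call for 4; the class's count takes in this pair too.

When a further pair of the class is taken up, take the gap in electronic energy as the estimate of the gap in the zero-point-corrected energy, usually to within 0.3 kcal/mol; the barriers themselves move at least twice as far: 4.0 kcal/mol in the median against 0.1 kcal/mol; none of these numbers says how accurate the harmonic treatment is.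

For this pair the gap's move is 0.1 kcal/mol: within the 0.3 kcal/mol that covers eight cases of ten; the pair's order holds: the trifluoromethyl member has the lower barrier in electronic energy and in the zero-point-corrected energy.

How often such an estimate holds was counted on some computed cases of the class; for further cases it may hold less often.

Outside that comparison, on the same geometries, the more reliable ωB97M-V/def2-TZVP gives electronic barriers of 34.5 kcal/mol for the trifluoromethyl member and 35.9 kcal/mol for the formyl member.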